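Trust the drawing first and nothing else. The reaction as drawn is `CC(C)C[C@@H:1]1[CH:4]=[CH:5][S:3]1>>CC(C)C/[CH:1]=[CH:4]/[CH:5]=[S:3]`. The reactant holds a four-membered ring of one sulfur and three carbons. C1 carries one hydrogen and a side chain: a methylene group joined to a carbon with two methyl groups. C1 is also bonded to S3 and to C4. C4 and C5 carry one hydrogen each and share the double bond of the ring, and C5 is bonded to S3. S3 therefore stands between C1 and C5 and carries no hydrogen. On the right the ring is gone: an open chain runs from the side chain through C1, C4 and C5 to S3, with double bonds at C4-C1 and S3-C5, and C4-C1 is drawn trans. Neither side carries a formal charge, and no atom is gained or lost. One bond breaks: S3-C1. S3-C5 rises to a double bond, C4-C1 rises to a double bond, and C5-C4 drops to a single bond. Each of these claims is read from the drawing and from nothing more.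

As drawn, from left to right, this step is a four-electron ring opening of a 2H-thiete.

For the numbers, two conventions. Unless something else is named, an energy here is an electronic energy at B3LYP-D3(BJ)/def2-SVP in the gas phase and a barrier is counted from the minimum at the reactant end of the path. By bond order is meant the Wiberg bond order in the IAO basis.

S3-C1 is the bond to watch. How long is it on the way up, and at what bond order? 23% into the stretch of the path in which the bonds change, the electronic energy at B3LYP-D3(BJ)/def2-SVP in the gas phase stands at 14.1 kcal/mol above the minimum at the reactant end of the path; S3-C1 is 2.23 Å long (bond order 0.85).

Where does the transition state lie? The transition state comes at 58% of the stretch of the path in which the bonds change. How high does the energy stand there? The calculation finds a barrier that comes to 20.4 kcal/mol above the minimum at the reactant end of the path, in electronic energy at B3LYP-D3(BJ)/def2-SVP in the gas phase. Beside it stands a barrier that comes to 26.0 kcal/mol above the minimum at the reactant end of the path, in electronic energy at ωB97M-V/def2-TZVP//B3LYP-D3(BJ)/def2-SVP in the gas phase. And how far has the bond change come at that saddle point? Judged by how far the bond change has come at the transition state, 49% (under 40% early, over 60% late), the transition state is central; the per cent of the stretch says where it lies on the way, which is another measure. And S3-C1 by itself: where on the stretch is it half changed? S3-C1 is half changed at 59% of the stretch of the path in which the bonds change. The path has a single stage.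

Then S3-C1 once more, on the way down: how long is it, and at what bond order? 96% into the stretch of the path in which the bonds change, the electronic energy at B3LYP-D3(BJ)/def2-SVP in the gas phase stands at 12.5 kcal/mol above the minimum at the reactant end of the path; S3-C1 is 2.76 Å long (bond order 0.20). At 96% of that stretch the path is not yet at its end: the energy there lies 21.6 kcal/mol above the minimum at the product end of the path. The calculation gives a reaction energy of -9.1 kcal/mol between the minima at the two ends of the path, in electronic energy at B3LYP-D3(BJ)/def2-SVP in the gas phase.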